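Look at what the two paths have in common, and you will see that it is nearly everything. Both start from one structure, `COC[C@@H:9]1[C:8](=O)[C:1](C)=[C:2]1C`. You have a four-membered ring of carbons. C8 carries the ketone oxygen, C1 and C2 are joined by the ring double bond and each bears a methyl group, and C9 bears a hydrogen and a methoxymethyl group.

What has to happen to this ring? It opens, and four bonds change. C8-C9 breaks. C8-C1 rises to a double bond, which gives a ketene unit at C8. C2-C9 rises to a double bond, and C1-C2 drops to a single bond. Notice what stands still: the ether arm, the two methyl groups and the carbon-oxygen double bond are drawn the same on both sides. C9 is a stereocentre in the reactant, and in the products that centre is gone.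

Where, then, is the fork? It lies in the geometry of the new double bond between C2 and C9. The list of changing bonds is the same on both paths, and each path goes by the name of its alkene. The Z-alkene path runs `COC[C@@H:9]1[C:8](=O)[C:1](C)=[C:2]1C>>COC/[CH:9]=[C:2](/C)[C:1](C)=[C:8]=O`, and the E-alkene path runs `COC[C@@H:9]1[C:8](=O)[C:1](C)=[C:2]1C>>COC/[CH:9]=[C:2](\C)[C:1](C)=[C:8]=O`.

That leaves you with some open questions. How far has the breaking bond come at each transition state? How high is each barrier? Where does each saddle point stand between reactant and product?

Now take C8-C9, the one bond that breaks. Bond orders are Wiberg bond orders in the IAO basis, at B3LYP-D3(BJ)/def2-SVP. On the first path, C8-C9 has covered 60% of the way to its product bond order at the Z-alkene transition state. Turn to the second path, and C8-C9 has covered 59% of the way to its product bond order at the E-alkene transition state.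

How high are the two saddle points? A word on the energies comes with that question: barriers are counted from the reactant at its lowest located minimum; unless something else is named they are given in electronic energy, in the gas phase, at ωB97M-V/def2-TZVP//B3LYP-D3(BJ)/def2-SVP. The calculation has it that the barrier in electronic energy above the reactant at its lowest located minimum at ωB97M-V/def2-TZVP//B3LYP-D3(BJ)/def2-SVP in the gas phase on the Z-alkene path, 30.7 kcal/mol, and that on the E-alkene path, 31.0 kcal/mol, are about the same. And the gap between them? The barrier in electronic energy above the reactant at its lowest located minimum at ωB97M-V/def2-TZVP//B3LYP-D3(BJ)/def2-SVP in the gas phase of the E-alkene path and that of the Z-alkene path lie 0.3 kcal/mol apart, which counts as about the same. Which path, then? The Z-alkene path and the E-alkene path lie too close to name a winner.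

What about the transition states themselves? Set the breaking bond on the two paths side by side, and you find that the share of its change in bond order that C8-C9 has made at the Z-alkene transition state, 60%, and that at the E-alkene transition state, 59%, are about the same. Ask next where each saddle point stands along its own path. The Z-alkene transition state is late, and the E-alkene transition state is central.

Now look at the other side of the barriers, at the two products. What does each come to, measured against the reactant? Here, the reaction energy in electronic energy between the separate, relaxed molecules of the two sides at ωB97M-V/def2-TZVP//B3LYP-D3(BJ)/def2-SVP in the gas phase on the Z-alkene path, 6.9 kcal/mol, is higher than that on the E-alkene path, 5.3 kcal/mol.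

One last question: what do the barriers look like at the level that produced the geometries? There, the barrier in electronic energy above the reactant at its lowest located minimum at B3LYP-D3(BJ)/def2-SVP in the gas phase on the Z-alkene path, 28.4 kcal/mol, and that on the E-alkene path, 28.2 kcal/mol, are about the same.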